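The groups on the reacting atoms can be read directly from the step as drawn, `C[C:4]#[N+:1][CH2-:5].C[C:3]#[C:9]C1OCCO1>>C[C:4]1=[N:1][CH2:5][C:9](C2OCCO2)=[C:3]1C`. On the left, C4 carries a methyl group and is bonded to N1, which bears the formal positive charge, while C5 is a methylene end with the formal negative charge. In the other partner, C3 carries a methyl group and its neighbour across the triple bond, C9, carries a dioxolane ring through the ring carbon that lies between the two oxygen atoms. As drawn, from left to right, this step is a 1,3-dipolar cycloaddition of a nitrile ylide to an alkyne. Two bonds form, C4-C3 and C5-C9. C3-C9 and N1-C4 are each drawn as a triple bond on the left and as a double bond on the right. The orientation can be read as well: the methylene carbon C5 joins the ring-bearing C9, and the methyl-bearing C4 joins the methyl-bearing C3. In the drawn product the two methyl groups stand on neighbouring ring atoms, C4 and C3, and the dioxolane ring stands on C9, next to C5. The right-hand structure holds a five-membered ring with one nitrogen atom and carries no formal charges.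

Throughout, the level is B3LYP-D3(BJ)/def2-SVP in the gas phase, the energies are given in electronic energy and a barrier is counted from the complex of the two partners, unless something else is named. By bond order is meant the Wiberg bond order in the IAO basis. The pairs of atoms to watch along the path are C4 with C3 and C5 with C9. 1% of the way along the stretch of the path in which the bonds change, the electronic energy at B3LYP-D3(BJ)/def2-SVP in the gas phase lies 9.6 kcal/mol above the complex of the two partners; C4-C3 measures 2.74 Å (bond order 0.06), C5-C9 measures 2.84 Å (0.05).

How high is the barrier on this path? The climb comes out as a barrier of 12.8 kcal/mol at B3LYP-D3(BJ)/def2-SVP in the gas phase, in electronic energy, above the complex of the two partners. Beside it stands a barrier of 13.2 kcal/mol at ωB97M-V/def2-TZVP//B3LYP-D3(BJ)/def2-SVP in the gas phase, in electronic energy, above the complex of the two partners. Where on the way does the transition state lie? The transition state lies at 29% of the stretch of the path in which the bonds change. How far have the bond changes come at that point? Judged by how far the bond changes have come at the transition state, 18% on average (under 40% early, over 60% late), the transition state is early; the per cent of the stretch says where it lies on the way, which is another measure. The path has a single stage.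

The same pairs of atoms, C4 with C3 and C5 with C9, come up again near the close of the stretch. 96% of the way along the stretch of the path in which the bonds change, the electronic energy at B3LYP-D3(BJ)/def2-SVP in the gas phase lies 57.7 kcal/mol below the complex of the two partners; C4-C3 measures 1.69 Å (bond order 0.96), C5-C9 measures 1.57 Å (0.97). At 96% of that stretch the path is not yet at its end: the energy there lies 28.7 kcal/mol above the minimum at the product end of the path. Overall the calculation gives a reaction energy of -86.4 kcal/mol at B3LYP-D3(BJ)/def2-SVP in the gas phase, in electronic energy, between the minima at the two ends of the path.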